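Let me look at what is drawn: `CC(C)(CC#N)[CH:5]=[O+:4][BH3-:9]>>CC(C)(CC#N)[CH2:5][O:4][BH2:9]`. I start on the left side, at C5. C5 carries one hydrogen and stands in a double bond to O4. Its third neighbour is a quaternary carbon. That carbon holds two methyl groups and a methylene, and the methylene carries the cyano group. Now O4. O4 has a formal positive charge and a bond to B9. B9 has a formal negative charge and holds three hydrogens. H9 is one of those three.

Now the right side. The former H9 sits on C5, so C5 holds two hydrogens there. B9 holds two hydrogens and stays attached to O4. O4 has two neighbours, C5 and B9. Both formal charges are gone. The two methyl groups, the methylene and the cyano group look the same on both sides, so I set them aside.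

The step drawn here, read from left to right, is a hydride shift from boron to carbon in the Lewis adduct of a borane and a carbonyl compound.

I write down what the drawing demands. H9-C5 forms. B9-H9 breaks. C5-O4 drops to a single bond. That is all I can read from the structures, so I turn to the calculation. The level is B3LYP-D3(BJ)/def2-SVP in the gas phase and the energies are given in electronic energy, unless something else is named; a barrier is counted from the minimum at the reactant end of the path. Charges are IAO charges and bond orders are Wiberg bond orders in the IAO basis.

How high is the barrier? The calculation gives a 14.3 kcal/mol barrier in electronic energy above the minimum at the reactant end of the path at B3LYP-D3(BJ)/def2-SVP in the gas phase. Right beside it stands a 12.6 kcal/mol barrier in electronic energy above the minimum at the reactant end of the path at ωB97M-V/def2-TZVP//B3LYP-D3(BJ)/def2-SVP in the gas phase.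

Where does the transition state lie? The transition state lies at 1% of the stretch of the path in which the bonds change. How far have the bond changes come there? Judged by how far the bond changes have come at the transition state, 5% on average (under 40% early, over 60% late), the transition state is early; the per cent of the stretch says where it lies on the way, which is another measure. I note one plain statement on the shape of the path. Along the path the bonds change in one stage.

Where do the atoms around H9 stand at the transition state? At 1% of the stretch of the path in which the bonds change the electronic energy at B3LYP-D3(BJ)/def2-SVP in the gas phase is 14.3 kcal/mol above the minimum at the reactant end of the path, with H9-C5 at 2.12 Å (bond order 0.05), B9-H9 at 1.24 Å (0.89).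

I walk on along the path and keep my eyes on H9, the atom between B9 and C5. At 26% of that stretch the energy is 11.5 kcal/mol, with H9-C5 at 1.74 Å (bond order 0.22), B9-H9 at 1.29 Å (0.67).

I stay with the same atoms. I read H9-C5 and B9-H9 once more. At 96% of that stretch the energy is -15.0 kcal/mol, with H9-C5 at 1.12 Å (bond order 0.88), B9-H9 at 1.98 Å (0.05).

The point at 96% of that stretch is not the path's end: its energy stands 24.3 kcal/mol above the minimum at the product end of the path. The step comes out with a reaction energy in electronic energy between the minima at the two ends of the path at B3LYP-D3(BJ)/def2-SVP in the gas phase that comes to -39.3 kcal/mol.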